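How does a formyl group leave a carbon atom and end up on the oxygen of the neighbouring acid group within one molecule?

The reactant is `N[C:6](N)([CH:2]=O)[C:7](O)=[O:5]`. C6 bears two amino groups, the formyl carbon C2 and the carboxyl carbon C7. C7 in turn holds a hydroxyl group and the doubly bonded oxygen O5.

The product is `N[C:6](N)=[C:7](O)[O:5][CH:2]=O`. Here C2 is attached to O5, and C6 keeps only its two amino groups and C7. What has to change between the two drawings?

Four bonds are involved. C6-C2 breaks. C2-O5 forms. C6-C7 rises to a double bond. C7-O5 drops to a single bond. The four atoms C2, C6, C7 and O5 make up a ring of four at the transition state, with the formyl carbon held between the atom it leaves and the atom it joins.

How long are the two contacts of C2 in that ring? The calculation gives 1.91 Å for C2-O5 and 2.32 Å for C6-C2 at the transition state.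

Lengths of two different kinds of bond are awkward to set against each other, and bond orders serve here in their place. A word on terms: by bond order is meant the Wiberg bond order in the IAO basis, by charge the IAO charge, at B3LYP-D3(BJ)/def2-SVP on the data set's geometries.

Which of the two bonds at C2 has changed to the greater extent? The calculation finds that at the transition state, C2-O5 is less advanced than C6-C2. In shares of the change, C6-C2 stands at 78% of its change in bond order at the transition state, while C2-O5 stands at 33% of its change in bond order.

What of the two bonds in the ring that only change their order? The calculation gives C6-C7 with a bond order of 1.26 and C7-O5 with a bond order of 1.21.

Does the formyl carbon carry charge while it is held between its two partners? The calculation puts 0.31 e on C2 and -0.52 e on O5.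

Does the saddle point look like one side or the other? By the bond orders, on average the two forming and breaking bonds stand at 56% of their change in bond order, and the saddle point is central.

Now the energies, and the convention comes with them: barriers are counted from the reactant as the data set optimised it on its own; unless something else is named they are given in electronic energy, in the gas phase, at B3LYP-D3/TZVP. The energies are the RGD1 data set's own, at B3LYP-D3/TZVP; the set assigned the saddle point to this reaction with a trained classifier and reports no path followed from it at a DFT level; bond orders and charges are ours, at B3LYP-D3(BJ)/def2-SVP on the data set's geometries.

How high is the climb for this shift of the formyl group? The calculation gives a barrier of 54.3 kcal/mol in electronic energy at B3LYP-D3/TZVP in the gas phase (above the reactant as the data set optimised it on its own).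

How do the two sides compare? The calculation gives a reaction energy of 10.8 kcal/mol in electronic energy at B3LYP-D3/TZVP in the gas phase (between the molecules of the two sides, each as the data set optimised it on its own).

And the way back, with the formyl group returned to C6? For that direction the calculation gives a 43.5 kcal/mol reverse barrier in electronic energy at B3LYP-D3/TZVP in the gas phase (above the product as the data set optimised it on its own).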